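The ring of atoms in which the bonds change can be read off one reaction of this group, that of the fluoro member: `F[C:6]([CH:9]=[CH2:4])=[CH2:2].N#Cc1cccc([CH:5]=[O:3])c1>>N#Cc1cccc([C@H:5]2[CH2:4][CH:9]=[C:6](F)[CH2:2][O:3]2)c1`. Six reacting atoms make up that ring. Going round, they are C2, C6, C9 and C4 of the diene `[CH2:4]=[CH:9][C:6](=[CH2:2])F`, then C5 and O3, the carbon and the oxygen of the carbonyl group of the aldehyde `N#Cc1cccc([CH:5]=[O:3])c1`. Two bonds form: C4-C5 joins the methylene end at C4 to the carbonyl carbon, and C2-O3 joins the other methylene end to the carbonyl oxygen. In the same step C9-C6 rises to a double bond, C4-C9 drops to a single bond, C6-C2 drops to a single bond and C5-O3 drops to a single bond. Every atom of the two reactants ends up in the product `N#Cc1cccc([C@H]2CC=C(F)CO2)c1`, where the two new bonds close a six-membered ring that holds one oxygen atom. All five members share this scheme of bonds, and all five use the same aldehyde, whose cyano group stands on the benzene ring outside the reacting atoms.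

What differs stands at one place: the group on C6. That carbon belongs to the ring of reacting atoms. As drawn, the group sits one bond from C2, the atom at which C2-O3 forms, and two bonds from C4, the atom at which C4-C5 forms. In each product the group stays on C6, now at the ring double bond C9-C6.

Sorted by the atom bonded to C6, the members fall into three sets. In the fluoro member that atom is a fluorine, and in the methoxy member, `[CH2:4]=[CH:9][C:6](=[CH2:2])OC`, it is an oxygen that also carries a methyl group. These two dienes have a heteroatom on C6. In the trifluoromethyl member, `C=CC(=C)C(F)(F)F`, a carbon stands there, bearing three fluorines. In the acetyl member, `C=CC(=C)C(C)=O`, and the formyl member, `C=CC(=C)C=O`, a carbonyl carbon stands there, and these two differ in what else that carbon bears: a methyl group in one, a hydrogen in the other. Each of these two brings a second carbonyl group into the reaction, outside the ring of six.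

Two questions stay open for all five. How high is the climb from the separated molecules, and what else changes from member to member along with it?

For the heights themselves, what follows is electronic energy at ωB97M-V/def2-TZVP on geometries from B3LYP-D3(BJ)/def2-SVP in the gas phase, with each barrier counted from the separated molecules, wherever nothing else is named. The members are compared by their exo transition states, and the endo ones are left out. Between the two members that carry fluorine, the barrier in electronic energy above the separated molecules at ωB97M-V/def2-TZVP//B3LYP-D3(BJ)/def2-SVP in the gas phase for the fluoro member, 29.7 kcal/mol, is higher than that for the trifluoromethyl member, 24.8 kcal/mol. With an oxygen on C6 on one side and a carbonyl carbon on the other, the barrier in electronic energy above the separated molecules at ωB97M-V/def2-TZVP//B3LYP-D3(BJ)/def2-SVP in the gas phase for the acetyl member, 20.6 kcal/mol, is lower than that for the methoxy member, 30.7 kcal/mol. The remaining diene, with its hydrogen on the carbonyl carbon, has a barrier of 22.6 kcal/mol in electronic energy above the separated molecules at ωB97M-V/def2-TZVP//B3LYP-D3(BJ)/def2-SVP in the gas phase for the formyl member. These values span a range of 10.1 kcal/mol between the lowest and the highest value of the barrier in electronic energy above the separated molecules at ωB97M-V/def2-TZVP//B3LYP-D3(BJ)/def2-SVP in the gas phase in the series.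

Now the reaction energies. All five reactions form the same two bonds from the same aldehyde, and the products differ at C6 alone. In rising order of the reaction energy in electronic energy between the separate, relaxed molecules of the two sides at ωB97M-V/def2-TZVP//B3LYP-D3(BJ)/def2-SVP in the gas phase: the acetyl member, -30.6 kcal/mol; the formyl member, -29.1 kcal/mol; the trifluoromethyl member, -27.6 kcal/mol; the methoxy member, -25.3 kcal/mol; the fluoro member, -24.0 kcal/mol. Does the reaction energy go along with the barrier here? Among the five members, in every pair but that of the fluoro and methoxy members, whose barriers lie close together, the lower barrier in electronic energy above the separated molecules at ωB97M-V/def2-TZVP//B3LYP-D3(BJ)/def2-SVP in the gas phase goes with the lower reaction energy between the separate, relaxed molecules of the two sides.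

And what of the two forming bonds at the transition state? The two dienes with a heteroatom on C6 give lengths of 2.11 Å for C4-C5 and 1.95 Å for C2-O3 at the transition state of the fluoro member and lengths of 2.07 Å for C4-C5 and 1.95 Å for C2-O3 at the transition state of the methoxy member. The three with a carbon on C6 give lengths of 2.16 Å for C4-C5 and 1.91 Å for C2-O3 at the transition state of the trifluoromethyl member, lengths of 2.17 Å for C4-C5 and 1.91 Å for C2-O3 at the transition state of the acetyl member and lengths of 2.20 Å for C4-C5 and 1.88 Å for C2-O3 at the transition state of the formyl member. Does the C4-C5 distance go along with the barrier here? Among the five members, in every pair that differs in both, the lower barrier in electronic energy above the separated molecules at ωB97M-V/def2-TZVP//B3LYP-D3(BJ)/def2-SVP in the gas phase goes with the longer C4-C5 distance at the transition state; in two further pairs the barrier differs though that distance does not. Does the C2-O3 distance go along with the barrier here? Among the five members, in every pair that differs in both, the lower barrier in electronic energy above the separated molecules at ωB97M-V/def2-TZVP//B3LYP-D3(BJ)/def2-SVP in the gas phase goes with the shorter C2-O3 distance at the transition state; in three further pairs the barrier differs though that distance does not.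

The next quantity is the bond order of the two new bonds. Bond orders are Wiberg bond orders in the IAO basis, at B3LYP-D3(BJ)/def2-SVP. How far have the two forming bonds come at the saddle point? Among the dienes with a heteroatom on C6, the two forming bonds have made 44% of their change in bond order on average at the transition state of the fluoro member, and the two forming bonds have made 46% of their change in bond order on average at the transition state of the methoxy member. Among those with a carbon on C6, the two forming bonds have made 43% of their change in bond order on average at the transition state of the trifluoromethyl member, the two forming bonds have made 43% of their change in bond order on average at the transition state of the acetyl member, and the two forming bonds have made 43% of their change in bond order on average at the transition state of the formyl member. As for the place of the saddle point on the path, the transition state is central in all five members.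

How evenly is the change shared between the two new bonds? At the transition state of the fluoro member, C4-C5 and C2-O3 are about equally far along, and at the transition state of the methoxy member, C4-C5 and C2-O3 are about equally far along. Likewise, C2-O3 and C4-C5 are about equally far along at the transition state of the trifluoromethyl member, and at the transition state of the acetyl member, C2-O3 and C4-C5 are about equally far along. The two dienes with a carbonyl carbon on C6 have a synchronicity of 0.96 at the transition state of the acetyl member and a synchronicity of 0.91 at the transition state of the formyl member.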